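In `c1cc(-[c:9]2nc[cH:7][n:1][n:3]2)co1.Clc1ccc([C:5]#[CH:6])cc1>>Clc1ccc(-[c:5]2[c:9](-c3ccoc3)nc[cH:7][cH:6]2)cc1.[N:3]#[N:1]` two bonds have to be made, C7-C6 and C9-C5, and two have to be broken, C7-N1 and N3-C9.

As drawn, from left to right, this step is a Diels-Alder reaction of a triazine or pyridazine with an alkyne in which dinitrogen leaves in the same kinetic step.

From the saddle point the path followed at this level leads down to the aromatic ring and dinitrogen and passes the bicyclic adduct's geometry without stopping at a minimum.

What does the ring of the left-hand molecule hold? In `[cH:7]1cn[c:9](-c2ccoc2)[n:3][n:1]1` a six-membered ring carries three nitrogen atoms and three carbon atoms. Read from C9, the ring runs through N3, N1 and C7, then through an unlabelled carbon with its hydrogen and an unlabelled nitrogen, and closes at C9. N1 and N3 are neighbours, and C9 and C7 are opposite ring atoms.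

What sits on the two ring carbons that react? C9 bears a furan ring, joined through a furan carbon that has no bond to the furan oxygen. C7 bears a hydrogen.

What does the partner bring? In `[CH:6]#[C:5]c1ccc(Cl)cc1` a triple bond joins C5 and C6. C5 bears a phenyl ring with a chlorine at the position para to the alkyne, and C6 bears a hydrogen.

What is new at the end? N1 and N3 depart as `N#N`, joined by a triple bond. The new ring of `Clc1ccc(-[c:5]2[cH:6][cH:7]cn[c:9]2-c2ccoc2)cc1` is a pyridine in which C5 and C6 have taken the place of the two departed nitrogens. C5 now carries the chlorophenyl ring beside C9, which keeps the furan ring and the ring nitrogen, and C6 and C7 are neighbours with a hydrogen each.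

Geometries from B3LYP-D3(BJ)/def2-SVP; on them electronic energies in the gas phase, barriers from the separated molecules.

The barrier of this step: 14.5 kcal/mol at B3LYP-D3(BJ)/def2-SVP; 18.4 kcal/mol at B3LYP-D3(BJ)/def2-TZVP; the move, +3.9 kcal/mol.

The median move among 296 steps of its class computed alike is +3.5 kcal/mol; between +2.7 kcal/mol and +5.0 kcal/mol fall eight of ten moves: this step lies inside that span.

What carries over to a next step computed alike is the barrier at B3LYP-D3(BJ)/def2-SVP plus the class's median, with an allowance of 1.5 kcal/mol, as an estimate of the barrier at B3LYP-D3(BJ)/def2-TZVP: of the steps counted, eight of ten or more bear that out.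

By themselves this step's two barriers differ by 3.9 kcal/mol; the sum with the median is 18.0 kcal/mol, 0.4 kcal/mol the distance left: within the allowance.

This step is one of the 296 steps counted.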